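Student: What has to happen to the bonds in `O=[c:3]1[o:6][c:2](-c2ccc(-c3cc(F)cc(F)c3)o2)[n:1][s:5]1>>O=[C:3]=[O:6].Fc1cc(F)cc(-c2ccc([C:2]#[N+:1][S-:5])o2)c1`, and how far does the barrier of this step depend on the kind of calculation?

Tutor: Two bonds have to break, C2-O6 and S5-C3. No new bond joins atoms that were apart. The step drawn here, read from left to right, is a loss of carbon dioxide from a 1,3,4-oxathiazol-2-one to a nitrile sulfide.

Start with the reactant. Its core is a ring of five atoms: S5, C3, O6, C2 and N1 in that order, with N1 joined back to S5. C3 lies between S5 and O6 and carries an exocyclic carbonyl oxygen, which has no label. C2 lies between O6 and N1 and carries the one substituent of the ring, a furan joined through a carbon next to the furan oxygen. The carbon on the other side of that oxygen carries a phenyl ring, and this phenyl ring has two fluorine atoms, both meta to its link to the furan. N1 and S5 bear nothing beyond their ring neighbours.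

Breaking C2-O6 and S5-C3 opens the ring in two places and gives two molecules. The bond between nitrogen and sulfur stays, and the furan and the phenyl ring are drawn alike on both sides. In the carbon dioxide, C3-O6 rises to a double bond, and C3 bears two doubly bonded oxygens. In the nitrile sulfide, C2-N1 is a triple bond, N1 carries a formal positive charge, and S5, now terminal, carries a formal negative charge.

Electronic energies in the gas phase, barriers from the reactant at its lowest located minimum; both levels on geometries from B3LYP-D3(BJ)/def2-SVP. At B3LYP-D3(BJ)/def2-SVP this step's barrier is 35.4 kcal/mol, at ωB97M-V/def2-TZVP 43.9 kcal/mol: a move by +8.5 kcal/mol. Its class, 97 steps computed alike, has a median of +7.5 kcal/mol for that change, with eight of ten from +6.5 kcal/mol to +8.0 kcal/mol: this step lies over the upper end of that span. For a next step of this class computed alike: add the class's median to the barrier at B3LYP-D3(BJ)/def2-SVP and allow for 1.0 kcal/mol: so near the sum came to the barrier at ωB97M-V/def2-TZVP in eight of ten or more of these steps. On this step itself 35.4 kcal/mol with the median added gives 42.9 kcal/mol, 1.0 kcal/mol from the 43.9 kcal/mol at ωB97M-V/def2-TZVP: within that allowance.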